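A: The bonds to make and break, by label, in `C[C:5](=[CH2:4])[CH-:7][N+:9]#[C:3]c1ccc([N+](=O)[O-])cc1>>C[C:5]1=[CH:7][N:9]=[C:3](c2ccc([N+](=O)[O-])cc2)[CH2:4]1`: C3-C4 forms, and no bond breaks as drawn.

B: One new bond, then. What else differs between the two drawings?

A: C5-C4 drops to a single bond and C7-C5 rises to a double bond. C3-N9 is drawn triple on the left and double on the right.

B: And the formal charges?

A: On the left C7 carries a formal negative charge and N9 a formal positive one, beside the pair of charges inside the nitro group. On the right C7 and N9 are neutral, and the nitro group keeps its pair.

B: Which groups stand where?

A: The benzene ring with its para nitro group stands on C3 and the methyl group on C5. C4 is a methylene end, with two hydrogens on both sides, and C7 carries one hydrogen on both sides.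

B: So the chain runs C3, N9, C7, C5, C4, and its two ends join.

A: Yes, so a ring closes. The drawn product holds a five-membered ring. As drawn, from left to right, this step is a 1,5-electrocyclisation of a C-vinyl nitrile ylide.

B: On what footing do we follow it?

A: The level is B3LYP-D3(BJ)/def2-SVP in the gas phase and the energies are given in electronic energy, unless something else is named; a barrier is counted from the minimum at the reactant end of the path. By bond order is meant the Wiberg bond order in the IAO basis.

B: Watch C3-C4 along the path. What distance does it have at a point on the way, and where does the energy stand there?

A: At 25% of the stretch of the path in which the bonds change the electronic energy at B3LYP-D3(BJ)/def2-SVP in the gas phase is 11.2 kcal/mol above the minimum at the reactant end of the path, with C3-C4 at 2.53 Å (bond order 0.24).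

B: Where does the transition state lie?

A: The transition state comes at 31% of the stretch of the path in which the bonds change.

B: How far has the bond change come there?

A: Judged by how far the bond change has come at the transition state, 25% (under 40% early, over 60% late), the transition state is early; the per cent of the stretch says where it lies on the way, which is another measure.

B: And how high is it?

A: Computed, the climb comes out as a barrier of 11.4 kcal/mol in electronic energy above the minimum at the reactant end of the path at B3LYP-D3(BJ)/def2-SVP in the gas phase. Beside it stands a barrier of 8.2 kcal/mol in electronic energy above the minimum at the reactant end of the path at ωB97M-V/def2-TZVP//B3LYP-D3(BJ)/def2-SVP in the gas phase. Along the path the bonds change in one stage.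

B: At what point of the path has C3-C4 passed the middle of its change?

A: C3-C4 reaches half of its change at 50% of the stretch of the path in which the bonds change.

B: And C3-C4 beyond the transition state?

A: At 73% of the stretch of the path in which the bonds change the electronic energy at B3LYP-D3(BJ)/def2-SVP in the gas phase is 7.4 kcal/mol below the minimum at the reactant end of the path, with C3-C4 at 1.96 Å (bond order 0.80). The point at 73% of that stretch is not the path's end: its energy stands 37.5 kcal/mol above the minimum at the product end of the path. The step carries a -44.9 kcal/mol reaction energy in electronic energy between the minima at the two ends of the path at B3LYP-D3(BJ)/def2-SVP in the gas phase. This step's reaction energy is better taken from ωB97M-V/def2-TZVP, which on the same geometries gives -53.9 kcal/mol.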